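`C=C[C:1]([CH:9]=[CH2:2])=[O:3].C1C[CH:6]=[CH:4]1`

You have to make two bonds here, C2-C4 and O3-C6, in the reaction `C=C[C:1]([CH:9]=[CH2:2])=[O:3].C1C[CH:6]=[CH:4]1>>C=C[C:1]1=[CH:9][CH2:2][C@H:4]2CC[C@H:6]2[O:3]1`. As drawn, from left to right, this step is a hetero-Diels-Alder reaction of a heterodiene with an alkene. What are the two molecules? The left one, `C=C[C:1](=[O:3])[CH:9]=[CH2:2]`, is divinyl ketone: the carbonyl carbon C1 is double-bonded to O3 and carries two vinyl groups. One of these, C9 with its methylene end C2, joins C1 and O3 to make the four atoms of the heterodiene; the second vinyl group sits on C1. The right one, `[CH:6]1=[CH:4]CC1`, is cyclobutene, a four-membered ring whose double bond C4-C6 is the alkene. Each of C4 and C6 bears one hydrogen and one ring methylene group. What else has to change? C1-O3 drops to a single bond, C2-C9 drops to a single bond, C4-C6 drops to a single bond, and C9-C1 rises to a double bond. At the saddle point the reacting atoms form a ring of six atoms, and the shape is endo. What is new in the product, `C=C[C:1]1=[CH:9][CH2:2][C@H:4]2CC[C@H:6]2[O:3]1`? It has a six-membered ring containing O3, fused to the four-membered ring at C4 and C6. One level throughout, B3LYP-D3(BJ)/def2-SVP, gas phase, geometries and harmonic frequencies included; in this class two molecules meet at the saddle point; each barrier is taken from the separated molecules. Vibrations keep half a quantum each even at absolute zero: the zero-point energy; its change on the way to the saddle point goes into the barrier. This step's barrier: 12.0 kcal/mol in electronic energy, 13.6 kcal/mol with zero-point energy; the correction is +1.6 kcal/mol. Among 153 steps of this class the correction runs from +1.4 kcal/mol to +2.0 kcal/mol in four cases of five, with +1.7 kcal/mol as its median; the step told here lies inside that range. To estimate a further step of this class, add 1.7 kcal/mol to its electronic barrier and expect to be within 0.3 kcal/mol, as for at least four in five counted steps. This step's own sum, 13.7 kcal/mol, misses the computed 13.6 kcal/mol by 0.1 kcal/mol: inside the margin.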